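Start with the groups at the reacting atoms in `C[c:2]1[n:8][cH:10][cH:11][n:6][n:9]1.FC(F)(F)[CH:7]=[CH2:5]>>C[C@:2]12[N:8]=[CH:10][C@H:11]([N:6]=[N:9]1)[CH2:5][C@H:7]2C(F)(F)F`. The step drawn here, read from left to right, is a Diels-Alder reaction of an azine with an alkene. What do you see on the left? The azine is a six-membered ring of three carbons and three nitrogens, running C2, N8, C10, C11, N6, N9. C2 carries a methyl group and stands between N8 and N9, while C11 carries a hydrogen and stands between C10 and N6. The alkene has three carbons: C5 is its methylene end, and C7 carries one hydrogen and the trifluoromethyl group. And what is new on the right? C2-C7 forms, and C11-C5 forms. Which bonds are gone? None breaks as drawn. C7-C5 drops to a single bond, and C2-N9, C2-N8, N6-C11 and C10-C11 each drop to a single bond as well. N9-N6 rises to a double bond, and N8-C10 rises to a double bond. What is the product, then? It is one bicyclic molecule with C2 and C11 as bridgeheads, joined by three two-atom bridges: N8-C10, N9-N6 and C7-C5. You will find it drawn with defined stereocentres at C2, C11 and C7. The comparison is of electronic energies in the gas phase; one set of geometries, optimised at B3LYP-D3(BJ)/def2-SVP, serves both levels; by reaction energy is meant the difference between the separate, relaxed molecules of the two sides. From B3LYP/def2-SVP to B3LYP-D3(BJ)/def2-SVP this step's reaction energy goes from -6.4 kcal/mol to -15.7 kcal/mol; the shift is -9.3 kcal/mol. Over 586 counted steps of this class, the median shift is -10.4 kcal/mol, with eight of ten between -12.3 kcal/mol and -8.6 kcal/mol; this step, one of those counted, lies inside that span. With a further step of this class in hand, take 10.4 kcal/mol off its reaction energy at B3LYP/def2-SVP to estimate the one at B3LYP-D3(BJ)/def2-SVP, usually to within 1.9 kcal/mol, as far as that span reaches from the median; it is the shift's spread that the margin measures: how near either level comes to the true value is another matter. Applied to this step, the rule turns -6.4 kcal/mol into -16.8 kcal/mol (less 10.4 kcal/mol); at B3LYP-D3(BJ)/def2-SVP the calculation gives -15.7 kcal/mol, 1.1 kcal/mol away, inside the margin.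

How often such an estimate holds was counted on some computed cases of the class; for further cases it may hold less often.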